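The ring in which the bonds change has six atoms, and the reaction as drawn names them: `Br[C:7]([CH:1]=[CH2:3])=[CH2:4].Brc1ccc(C[CH:2]=[O:6])cc1>>Brc1ccc(C[C@H:2]2[CH2:4][C:7](Br)=[CH:1][CH2:3][O:6]2)cc1`. C4 and C3 are the two ends of the diene chain, with the bromine atom on C7. C2 is the aldehyde carbon and O6 its oxygen.

Two new bonds close this ring: C4-C2 and C3-O6. Inside it, C4-C7 drops to a single bond, C1-C3 drops to a single bond, C2-O6 drops to a single bond, and C7-C1 rises to a double bond. The transition state of this path is endo.

As drawn, from left to right, this step is a hetero-Diels-Alder reaction of a diene with a heterodienophile.

How high is the saddle point of this step? Is that height a single number, or does it change with the kind of energy and with the point from which it is counted?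

The first answer needs a convention: what follows is electronic energy at ωB97M-V/def2-TZVP on geometries from B3LYP-D3(BJ)/def2-SVP in the gas phase, with each barrier counted from the separated molecules, wherever nothing else is named. For the step as drawn, the calculation finds a barrier of 23.4 kcal/mol in electronic energy above the separated molecules at ωB97M-V/def2-TZVP//B3LYP-D3(BJ)/def2-SVP in the gas phase.

What happens to this figure beyond the bare electronic energy? Zero-point energy is the vibrational energy that a molecule retains even in its lowest vibrational state. That correction leaves the saddle point with a barrier of 25.4 kcal/mol in electronic energy with zero-point energy above the separated molecules at ωB97M-V/def2-TZVP//B3LYP-D3(BJ)/def2-SVP in the gas phase. Next comes a barrier of 24.5 kcal/mol in enthalpy above the separated molecules at ωB97M-V/def2-TZVP//B3LYP-D3(BJ)/def2-SVP in the gas phase. After it stands a barrier of 39.5 kcal/mol in free energy (harmonic, 1 atm) above the separated molecules at ωB97M-V/def2-TZVP//B3LYP-D3(BJ)/def2-SVP in the gas phase. A different treatment of the low modes gives a barrier of 40.3 kcal/mol in free energy (low modes after Grimme, 1 atm) above the separated molecules at ωB97M-V/def2-TZVP//B3LYP-D3(BJ)/def2-SVP in the gas phase. A change of standard state then yields a barrier of 38.4 kcal/mol in free energy (low modes after Grimme, 1 M) above the separated molecules at ωB97M-V/def2-TZVP//B3LYP-D3(BJ)/def2-SVP in the gas phase. The harmonic treatment at that standard state yields a barrier of 37.6 kcal/mol in free energy (harmonic, 1 M) above the separated molecules at ωB97M-V/def2-TZVP//B3LYP-D3(BJ)/def2-SVP in the gas phase.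

From where is the barrier counted? Up to now the count has started from the separated molecules. The two molecules also form a complex, a minimum of its own, and from there the path has a barrier of 27.0 kcal/mol in electronic energy above the complex of the two partners at ωB97M-V/def2-TZVP//B3LYP-D3(BJ)/def2-SVP in the gas phase. The same starting point carries a barrier of 30.8 kcal/mol in free energy (low modes after Grimme, 1 M) above the complex of the two partners at ωB97M-V/def2-TZVP//B3LYP-D3(BJ)/def2-SVP in the gas phase.

How far apart do the two zeros lie at the level of the geometries? Counted from the complex of the two partners the barrier in electronic energy at B3LYP-D3(BJ)/def2-SVP in the gas phase is 5.3 kcal/mol higher than counted from the separated molecules. Keep basis-set superposition in mind: with a double-zeta basis, partners that sit close use each other's basis functions, so the complex and the saddle point both come out a few kcal/mol too low relative to the separated molecules.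

Where does the step lead once the ring is closed?

The step ends with a reaction energy of -25.1 kcal/mol in electronic energy between the minima at the two ends of the path at ωB97M-V/def2-TZVP//B3LYP-D3(BJ)/def2-SVP in the gas phase.

The reaction also has a reaction energy of -23.6 kcal/mol in electronic energy between the minima at the two ends of the path at B3LYP-D3(BJ)/def2-SVP in the gas phase.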